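Let us stand at the board and write down what we have: `COCCC[C@:5](C)([CH3:3])[Se@:1](C)=[O:9]>>COCCC[C:5](C)=[CH2:3].C[Se:1][OH:9]`. We read the left side group by group. Se1 carries a methyl group, the doubly bonded O9 and the carbon C5. Besides Se1, C5 holds one plain methyl group, the methyl carbon C3, and a chain of three methylene units that ends in a methoxy group. That methoxy group stays as drawn on both sides, and none of its bonds is among those that change. H3 is one of the three hydrogens on C3, and O9 carries no hydrogen at all.

Now we read the right side. There are two molecules: an alkene that keeps the methoxy chain, with two hydrogens on C3, and a small selenium compound in which Se1 keeps its methyl group and O9 and where O9 carries the former H3. So H3-O9 forms, H3-C3 breaks, C5-Se1 breaks, Se1-O9 drops to a single bond, and C3-C5 rises to a double bond.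

As drawn, from left to right, this step is a selenoxide syn elimination.

We want to follow these bonds by their strength, and the bond orders are of Wiberg's kind, in the IAO basis and the charges are IAO charges. We want heights as well: energies are given in electronic energy at B3LYP-D3(BJ)/def2-SVP in the gas phase and a barrier is counted from the minimum at the reactant end of the path, unless something else is named.

We keep our eyes on H3 with its two partners, O9 and C3, and on the link C5-Se1: once 1% of the stretch of the path in which the bonds change lies behind, the electronic energy at B3LYP-D3(BJ)/def2-SVP in the gas phase has come to 4.5 kcal/mol above the minimum at the reactant end of the path; H3-O9 measures 2.03 Å (bond order 0.05), H3-C3 measures 1.11 Å (0.90), C5-Se1 measures 2.16 Å (0.73).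

Where does the transition state lie? The transition state is reached at 56% of the stretch of the path in which the bonds change.

How high is that saddle point? For the climb we have a 16.5 kcal/mol barrier at B3LYP-D3(BJ)/def2-SVP in the gas phase, in electronic energy, above the minimum at the reactant end of the path. Next to it stands a 24.7 kcal/mol barrier at ωB97M-V/def2-TZVP//B3LYP-D3(BJ)/def2-SVP in the gas phase, in electronic energy, above the minimum at the reactant end of the path.

We go back to H3-O9, H3-C3 and C5-Se1 at that place on the path: once 56% of the stretch of the path in which the bonds change lies behind, the electronic energy at B3LYP-D3(BJ)/def2-SVP in the gas phase has come to 16.5 kcal/mol above the minimum at the reactant end of the path; H3-O9 measures 1.33 Å (bond order 0.36), H3-C3 measures 1.29 Å (0.54), C5-Se1 measures 2.57 Å (0.39).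

From the point at 56% of that stretch the energy has 23.1 kcal/mol yet to fall to the minimum at the product end of the path. The calculation gives a -6.6 kcal/mol reaction energy at B3LYP-D3(BJ)/def2-SVP in the gas phase, in electronic energy, between the minima at the two ends of the path.

Do H3-C3 and H3-O9 change together or one after the other? Along the path H3-C3 and H3-O9 change together. At the transition state, H3-C3 and H3-O9 are about equally far along. Along the path the bonds change in one stage.

And C5-Se1, the bond that joins the carbon skeleton to selenium: by what point of the stretch has it made half of its change? C5-Se1 has made half of its change by 56% of the stretch of the path in which the bonds change.

How far have the three drawn bonds come at the transition state? At the transition state the three forming and breaking bonds stand, on average, at 46% of their change in bond order; under 40% counts as early and over 60% as late, so it is central; the per cent of the stretch measures something else, the place on the way.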